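Two bonds have to be made in `C[c:11]1[n:5][n:1][cH:8][n:3][n:7]1.Br[C:10]#[CH:6]>>C[C@:11]12[N:5]=[N:1][C@H:8]([N:3]=[N:7]1)[C:10](Br)=[CH:6]2`: C11-C6 and C8-C10. No bond is drawn as broken outright. The ring of `C[c:11]1[n:5][n:1][cH:8][n:3][n:7]1` is six-membered, with C11 and C8 opposite each other: N5 and N1 lie between them on one side, N7 and N3 on the other. C11 bears the methyl group and C8 a hydrogen. In `[CH:6]#[C:10]Br`, C10 bears the bromine and C6 a hydrogen. In `C[C@:11]12[CH:6]=[C:10](Br)[C@H:8]([N:1]=[N:5]1)[N:3]=[N:7]2`, C11 and C8 are bridgeheads joined by three bridges of two atoms each: N5 and N1, N7 and N3, C6 and C10. As drawn, N5-N1 and N7-N3 rise to a double bond, while C11-N5, C11-N7, N1-C8 and N3-C8 drop to a single bond. C6-C10 is triple in the alkyne and double in the bridge.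

As drawn, from left to right, this step is a Diels-Alder reaction of an azine with an alkyne. The drawing settles which atoms join; every number has to come from the calculation. Its terms come first: what follows is electronic energy at B3LYP-D3(BJ)/def2-SVP in the gas phase, with each barrier counted from the complex of the two partners, wherever nothing else is named. The bond orders are of Wiberg's kind, in the IAO basis.

A sceptic asks for distances, and the atoms to check are C11 and C6, then C8 and C10: how far apart do they stand? 3% into the stretch of the path in which the bonds change, the electronic energy at B3LYP-D3(BJ)/def2-SVP in the gas phase stands at 11.9 kcal/mol above the complex of the two partners; C11-C6 is 2.53 Å long (bond order 0.06), C8-C10 is 2.64 Å long (0.06).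

Where, then, along the stretch in which C11-C6 and C8-C10 change does the transition state lie? The transition state lies at 39% of the stretch of the path in which the bonds change. How high does it stand? The calculation finds a barrier of 20.9 kcal/mol at B3LYP-D3(BJ)/def2-SVP in the gas phase, in electronic energy, above the complex of the two partners. Beside it stands a barrier of 23.4 kcal/mol at ωB97M-V/def2-TZVP//B3LYP-D3(BJ)/def2-SVP in the gas phase, in electronic energy, above the complex of the two partners. How far have the forming bonds come at that point? The two forming bonds have made 29% of their change in bond order at the transition state, on average: by that measure (under 40% early, over 60% late) it is early; where it lies on the way, in per cent of the stretch, is another measure. Does C11-C6 lead C8-C10 there, or the reverse? At the transition state, C11-C6 and C8-C10 are about equally far along.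

One saddle point is a single snapshot, and a sceptic wants the whole course. Do C11-C6 and C8-C10 change together along the path, or one after the other? Along the path C11-C6 and C8-C10 change together. The path has a single stage. Does either new bond reach its midpoint sooner? C11-C6 is half changed at 54% of the stretch of the path in which the bonds change, and C8-C10 is half changed at 55% of that stretch.

What do C11-C6 and C8-C10 look like beyond the transition state? 49% into the stretch of the path in which the bonds change, the electronic energy at B3LYP-D3(BJ)/def2-SVP in the gas phase stands at 19.3 kcal/mol above the complex of the two partners; C11-C6 is 2.09 Å long (bond order 0.43), C8-C10 is 2.12 Å long (0.42). The path goes on beyond the point at 49% of that stretch: the energy there is still 58.4 kcal/mol above the minimum at the product end of the path. The calculation gives a -39.1 kcal/mol reaction energy at B3LYP-D3(BJ)/def2-SVP in the gas phase, in electronic energy, between the minima at the two ends of the path.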